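How far along its path does the saddle point of this step lie, and does this step go with its class?

Two bonds have to be made and one broken in `[CH2:1]=[O+:6][O-:5].Fc1cccc(C[OH:3])c1>>Fc1cccc(C[O:3][CH2:1][O:6][OH:5])c1`: C1-O3 and O5-H3 form, and O3-H3 breaks. As drawn, from left to right, this step is a gas-phase addition of the O-H bond of a single water or alcohol molecule across a carbonyl oxide.

Let us take the two molecules one at a time and read only what is drawn. The carbonyl oxide is `[CH2:1]=[O+:6][O-:5]`, a chain of three heavy atoms, with C1 at one end, O6 in the middle and O5 at the other end. C1 carries two hydrogens and no other group. A double bond joins C1 to O6. O6 bears a formal positive charge, while O5 bears a formal negative charge and is bonded to O6 alone.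

The alcohol is `[OH:3]Cc1cccc(F)c1`. Its reacting atoms are O3 and H3, the two atoms of the hydroxyl group. O3 sits on a methylene carbon, and that carbon sits on a benzene ring. The ring bears a fluorine meta to the methylene carbon. None of the reacting atoms carries the fluorine or a ring carbon directly.

Now walk through the change. H3 leaves O3 and ends up on O5. O3 attaches to C1, and in the same step C1-O6 drops to a single bond. The two molecules have become one, `OOCOCc1cccc(F)c1`.

Read that product along its chain, starting from the ring: the methylene carbon, O3, C1, O6, O5 and finally H3. O5 and H3 now make up a hydroperoxide end, with O6 still joined to O5. C1 keeps its two hydrogens and has O3 and O6 as its neighbours. O3 has two carbon neighbours. Both formal charges are gone, and the product is drawn with none. The ring, the fluorine and the methylene carbon stand as they stood in the alcohol.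

That gives us both ends of the path. One question remains: at the saddle point between them, how far have C1-O3, O5-H3 and O3-H3 come?

Energies are electronic, at B3LYP-D3(BJ)/def2-SVP in the gas phase, counted from the complex of the two partners; how far a bond has come means the share made of its change in Wiberg bond order between the path's two ends. The step has a barrier of 6.7 kcal/mol and a reaction energy of -37.4 kcal/mol. The saddle point in numbers: C1-O3 2.07 Å (bond order 0.30), O5-H3 1.51 Å (bond order 0.25) and O3-H3 1.05 Å (bond order 0.63). The 79 steps of its class, computed alike, have a median of 27% for how far the three forming and breaking bonds have come at the saddle point, and eight of ten lie between 20% and 32%; here it is 21% on the mean: this step lies at the lower edge of that span, within a point of its end. Cut in two at their median reaction energy, -31.0 kcal/mol, these steps part so: the more downhill half has its saddle points at a median of 23%, the other half at 29%: in this class the bonds have come less far at the saddle points of the more downhill steps; this step is of the more downhill half. Three classes computed alike, in the order of their median reaction energies, each with that median and with the median of how far the bonds have come at its saddle points: a [4+2] cycloaddition of an alpha-oxoketene with an alkyne to a 4H-pyran-4-one, 292 steps: -58.4 kcal/mol, 24%; this step's class, 79 steps: -31.0 kcal/mol, 27%; a [2,3]-sigmatropic rearrangement of a propargylic sulfenate to an allenyl sulfoxide, 78 steps: +4.1 kcal/mol, 50%. A next step of this step's class has 7 points to allow for around the class's median: eight of ten or more of its steps keep within that; less far the more downhill that next step is. At the more reliable ωB97M-V/def2-TZVP the median reaction energy for the [2,3]-sigmatropic rearrangement of a propargylic sulfenate to an allenyl sulfoxide would be about -4 kcal/mol in place of +4.1 kcal/mol, so over half of the steps counted for it are downhill, not uphill.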